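What does the barrier of this reaction come to in two kinds of calculation, and what do I allow for on a next step of its class?

Start from the drawing, `CC(=O)/[CH:1]=[CH:9]/[CH:8]=[CH2:4].C=C[CH:2]=[O:6]>>C=C[C@H:2]1[C@H:1](C(C)=O)[CH:9]=[CH:8][CH2:4][O:6]1`, and from what stands at its reacting atoms: an acetyl group sits on C1, a vinyl group sits on C2, and each of these two carbons also carries one hydrogen. The step drawn here, read from left to right, is a hetero-Diels-Alder reaction of a diene with a heterodienophile.

The diene is `[CH2:4]=[CH:8]/[CH:9]=[CH:1]/C(C)=O`, a chain of four carbons in the order C1, C9, C8, C4. Its double bonds are C1-C9 and C8-C4, and C9-C8 is the single bond between them. At the other end from the acetyl group, C4 is a methylene end with two hydrogens and no substituent, while C9 and C8 carry one hydrogen each. The heterodienophile is `C=C[CH:2]=[O:6]`, and its reacting double bond is the aldehyde bond C2-O6. O6 carries nothing else. The carbonyl of the acetyl group and the double bond of the vinyl group stay as drawn.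

Two bonds form. C1-C2 joins the acetyl-bearing end of the diene to the aldehyde carbon, and C4-O6 joins the methylene end to the oxygen. C1-C9 drops to a single bond, C8-C4 drops to a single bond, and C2-O6 drops to a single bond, while C9-C8 rises to a double bond. At the saddle point C1, C9, C8, C4, O6 and C2 form a ring of six atoms, in an exo transition state, with the carbonyl of the acetyl group s-cis to the C1-C9 bond.

The product, `C=C[C@@H:2]1[O:6][CH2:4][CH:8]=[CH:9][C@H:1]1C(C)=O`, holds one new ring of six atoms, five carbons and one oxygen. In it C1 bears the acetyl group, C2 bears the vinyl group, and the oxygen links C2 to the methylene carbon C4.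

The geometries come from B3LYP-D3(BJ)/def2-SVP; the barriers, electronic energies in the gas phase, count from the separated molecules. This step's barrier reads 25.1 kcal/mol at M06-2X/def2-TZVP and 26.3 kcal/mol at ωB97M-V/def2-TZVP, a move by +1.2 kcal/mol. Its class, 638 steps computed alike, has a median of -0.2 kcal/mol for that change, with eight of ten from -1.2 kcal/mol to +0.8 kcal/mol: this step lies over the upper end of that span. A small median move, -0.2 kcal/mol: on a next step of this class computed alike allow for 1.0 kcal/mol around the barrier at M06-2X/def2-TZVP with the median added: so near the sum came to the barrier at ωB97M-V/def2-TZVP in eight of ten or more of these steps. This step's own sum, 24.9 kcal/mol, misses its barrier at ωB97M-V/def2-TZVP by 1.4 kcal/mol: more than the allowance.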